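`N#CC[C:1]#[N+:3][S-:7].CS[CH:9]=[CH2:8]`

The bonds to be made are C1-C8 and S7-C9, and the bonds that lose order are C1-N3 and C8-C9, in the reaction `N#CC[C:1]#[N+:3][S-:7].CS[CH:9]=[CH2:8]>>CS[C@@H:9]1[S:7][N:3]=[C:1](CC#N)[CH2:8]1`. As drawn, from left to right, this step is a 1,3-dipolar cycloaddition of a nitrile sulfide to an alkene. The nitrile sulfide `N#CC[C:1]#[N+:3][S-:7]` is an open chain with three reacting atoms, C1, N3 and S7. C1 is joined to N3 by a triple bond, N3 bears the formal positive charge, and the terminal atom S7 bears the formal negative charge. C1 carries one substituent, a cyanomethyl group, whose methylene carbon separates the cyano group from C1. The triple bond of that cyano group is drawn unchanged on both sides of the reaction. The alkene `[CH2:8]=[CH:9]SC` is methyl vinyl sulfide, and its double bond joins C8 and C9. C8 is the terminal methylene end and carries two hydrogens. C9 carries one hydrogen and the methylthio group, whose sulfur is a separate atom from S7 and keeps its two bonds as drawn. The new bonds pair the ends of the two reacting units: C1 bonds to the methylene end C8, and S7 bonds to C9, the carbon with the methylthio group. In the same step C1-N3 drops to a double bond and C8-C9 drops to a single bond. The product `CS[C@H:9]1[CH2:8][C:1](CC#N)=[N:3][S:7]1` holds a new five-membered ring of three carbons, one nitrogen and one sulfur, and its formal charges are gone. C1 now bears the cyanomethyl group on a carbon-nitrogen double bond, and C9 is a stereocentre bearing S7, C8, hydrogen and the methylthio group. The geometries come from B3LYP-D3(BJ)/def2-SVP; the barriers, electronic energies in the gas phase, count from the complex of the two partners. A complex of the two molecules lies 11.5 kcal/mol below them at B3LYP-D3(BJ)/def2-SVP, and the saddle point 1.6 kcal/mol below them: counted from the separated molecules the barrier would be negative, so the barriers here count from the complex. The depth of the complex is no sharp number here: in a double-zeta basis close partners borrow each other's basis functions, and that lowers both the complex and the transition state by a few kcal/mol against the separated molecules. This step's barrier reads 9.9 kcal/mol at B3LYP-D3(BJ)/def2-SVP and 9.8 kcal/mol at B3LYP-D3(BJ)/def2-TZVP, a move by -0.1 kcal/mol. For that change the class's median is +0.7 kcal/mol over 667 steps computed alike; eight of ten lie between +0.1 kcal/mol and +1.1 kcal/mol; this step lies under the lower end of that span. A next step of this class computed alike: its barrier at B3LYP-D3(BJ)/def2-SVP plus the class's median, give or take 0.6 kcal/mol, is what to expect at B3LYP-D3(BJ)/def2-TZVP: it held in eight of ten or more of these steps. On this step itself 9.9 kcal/mol with the median added gives 10.6 kcal/mol, 0.8 kcal/mol from the 9.8 kcal/mol at B3LYP-D3(BJ)/def2-TZVP: outside that allowance; with nothing added the two barriers lie 0.1 kcal/mol apart; this step is one of the 667 steps counted.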